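How high is the barrier here? I turn to the drawing.

`c1c(ccc(Sc2ccc(cc2Cl)Cl)c1Cl)/C=C/[C:1](=[O:8])[N:2]1[CH2:10][CH2:4][N:6]([c:5]2[cH:9]cccn2)[CH2:7][CH2:3]1`

I read the moving part off it. The ring atoms run C3-C7-N6-C4-C10-N2, and N2 closes the ring onto C3. N2 carries the carbonyl carbon C1, and O8 sits on C1. N6 carries C5 of a pyridine ring, and C9 is the ring carbon next to C5. Beyond C1 I see an alkene chain, then a chlorophenyl ring, then a sulfur bridge to a dichlorophenyl ring.

What happens here is a piperazine ring passing out of its chair.

I hold a forecast made from the drawing and the motion alone.

Behind both geometries and energies stands OrbMol v2, a neural network potential.

The forecaster took the two flattened nitrogens as the key to the barrier: N2 kept its lone pair in overlap with the carbonyl C1-O8, and N6 was partly flattened by conjugation with the electron-poor pyridine ring through C5. A chair, the forecaster reasoned, left through a half-chair-like transition state with several ring torsions squeezed towards eclipsing, as in a saturated carbocycle. Torsions about carbon-nitrogen bonds were judged softer, and a flattened nitrogen offered fewer eclipsing partners, which left C3-C7 and C4-C10 with most of the penalty and took the barrier down somewhat. Against that stood a possible slight loss of amide or aryl conjugation as the ring twisted, along with contacts of O8 and the hydrogen on C9 with the neighbouring methylenes. The strain from the amide on C3 and C10 was thought to change little along the path, and the distant chain and the dichlorophenyl thioether were counted as spectators. The forecaster therefore settled on a barrier slightly below that of cyclohexane.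

Now I open the calculation.

The scale is gas-phase electronic energy, from the starting minimum.

I find a climb of 6.2 kcal/mol to the saddle point.

The path began from a single initial conformer.

The forecast of 9.5 kcal/mol for the barrier lay 3.3 kcal/mol too high. End minus start is 0.8 kcal/mol, too little to call one the lower. From the chair the ring goes over to a boat-like form. At the top the total pucker of the ring comes to 0.54 Å; it is 0.54 Å in the chair and 0.70 Å in the boat-like form.

I look at the two nitrogens next. The departure from flat about C1-N2 is about 5° at the top. The tilt about N6-C5, counted from flat, measures about 25° at the top.

The step ends short of the opposite chair, which was not computed.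

One word remains on the method behind these numbers.

The potential approximates ωB97M-V/def2-TZVPD.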